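The bonds to be made and broken are read off `FC(F)[CH2:4][OH:3].COC[CH:6]=[O:5]>>FC(F)[CH:4]=[O:3].COC[CH2:6][OH:5]`. H4-C6 forms, H3-O5 forms, H4-C4 breaks and O3-H3 breaks. The step drawn here, read from left to right, is an uncatalysed transfer of two hydrogens from an alcohol to a carbonyl group. The alcohol is a difluoroethanol: C4 carries the hydroxyl oxygen O3 with its hydrogen H3, the hydrogen H4, a second hydrogen and a difluoromethyl group, whose carbon bears two fluorines and one hydrogen. The carbonyl partner is methoxyacetaldehyde: C6 is an aldehyde carbon, double-bonded to O5 and bearing one hydrogen and a methylene group that carries a methoxy group. H4 passes from C4 to C6, and H3 passes from O3 to O5. C4-O3 rises to a double bond, and C6-O5 drops to a single bond. C4 ends as the aldehyde carbon of difluoroacetaldehyde. C6 ends as a methylene carbon bonded to the hydroxyl oxygen O5 of methoxyethanol. The level is B3LYP-D3(BJ)/def2-SVP throughout, and the kind of energy is electronic; no structure was relaxed in a solvent model: each such model acts on the gas-phase geometries as they are; as its zero a barrier has the separated molecules. This step has a barrier of 24.8 kcal/mol in a conductor-like polarizable continuum model of acetonitrile and one of 23.8 kcal/mol in the SMD (solvation model based on density) continuum model of acetonitrile: the change of model shifts the barrier by -1.0 kcal/mol. Among the steps counted for the class, 249 in all, the median of the shifts is -0.8 kcal/mol, and -1.0 kcal/mol to -0.5 kcal/mol is the span of eight in ten; this step belongs to those counted and lies at the lower edge of that span. With a further step of the class in view, the estimate of the barrier in the SMD model of acetonitrile is the value in the conductor-like model of acetonitrile less 0.8 kcal/mol; the margin on that is 0.3 kcal/mol, the farthest that the span runs from its median; the margin is as wide as the shift scatters in the class and says nothing of a model's accuracy. Worked through for this step, 24.8 kcal/mol less 0.8 kcal/mol equals 24.0 kcal/mol; computed in the SMD model of acetonitrile, the barrier is 23.8 kcal/mol, a distance of 0.2 kcal/mol, inside the margin; had nothing been taken off, 1.0 kcal/mol would lie between the two. On the same geometries the more reliable ωB97M-V/def2-TZVP puts this step's gas-phase barrier 9.8 kcal/mol higher than B3LYP-D3(BJ)/def2-SVP does.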